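Student: In `N[CH2:6][CH:4]=[C:5]=O` going to `N/C=C/C=O`, how does the hydrogen travel, and what does the trip cost?

Tutor: Begin with the bonds. One bond has to be made, C5-H6, and one has to be given up, C6-H6. With labels the reaction is `N[CH2:6][CH:4]=[C:5]=O>>N/[CH:6]=[CH:4]/[CH:5]=O`. In the reactant, H6 sits on C6, the carbon that also carries the amino group. C6 is joined to C4, and C4 is joined by a double bond to C5, which in turn is doubly bonded to oxygen. In the product, the former H6 sits on C5, which is now an aldehyde carbon.

Two bonds of the carbon chain go along with this. C6-C4 rises to a double bond. C4-C5 drops to a single bond. The nitrogen and the oxygen keep the neighbours they had.

Now look at which atoms take part. H6 leaves C6 and arrives at C5, and these two carbons are linked only through C4. The reacting atoms C6, C4, C5 and H6 therefore make a ring of four atoms at the transition state.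

That leaves us with questions that the drawing alone does not answer. Where does H6 stand between its two carbons as the energy goes up? Where on the path does the top lie? How high is it?

Two conventions are needed for what comes next. For the energies: what follows is electronic energy at B3LYP-D3(BJ)/def2-SVP in the gas phase wherever nothing else is named, with each barrier counted from the minimum at the reactant end of the path. For the bonding: bond orders are Wiberg bond orders in the IAO basis.

We walk from the reactant end toward the product end and stop at a place on the way up. Keep your eye on H6 and its distance to each of the two carbons. 29% into the stretch of the path in which the bonds change, the electronic energy at B3LYP-D3(BJ)/def2-SVP in the gas phase stands at 34.4 kcal/mol above the minimum at the reactant end of the path; C5-H6 is 1.69 Å long (bond order 0.16), C6-H6 is 1.32 Å long (0.70). Note both lengths and both bond orders as they stand there, and write them down side by side.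

Walk on, still watching the same two distances, until we reach the place where the energy of the path has its top. Ask yourself what H6 is attached to at that place. 54% into that stretch the energy stands at 43.7 kcal/mol; C5-H6 is 1.43 Å long (bond order 0.45), C6-H6 is 1.57 Å long (0.37). Set these four values next to the ones you wrote down and see for yourself what has happened to each bond.

You also asked where the top lies. As for that, the transition state lies at 54% of the stretch of the path in which the bonds change. And is the whole event one continuous passage or does it pause somewhere? On that point, the path has a single stage.

Now the cost. For the path we have just walked, the calculation finds a 43.7 kcal/mol barrier in electronic energy above the minimum at the reactant end of the path at B3LYP-D3(BJ)/def2-SVP in the gas phase. A second energy evaluation on the same geometries comes out as a 49.9 kcal/mol barrier in electronic energy above the minimum at the reactant end of the path at ωB97M-V/def2-TZVP//B3LYP-D3(BJ)/def2-SVP in the gas phase.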